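Let us put the step on the board and look at nothing but the structures: `c1cc(Cl)ccc1C(=O)C[CH:4][S:6][C@H](c1ccccc1)C.c1(ccccc1)S(=O)([CH:8]=[CH2:9])=O>>O=C(C[C@H:4]([CH2:9][CH:8]S(c1ccccc1)(=O)=O)[S:6][C@@H](C)c1ccccc1)c1ccc(Cl)cc1`. The forecaster thought that the lone pair on S6 would stabilise the radical at C4 and make it electron-rich. The step is an addition of a carbon radical to an alkene that bears an acceptor group. As drawn, the substrate carries its open valence on C4, which is bonded to S6. The phenyl vinyl sulfone offers the alkene C9-C8, with the sulfonyl group on C8 and C9 as the methylene end. C4-C9 forms, C9-C8 becomes a single bond, and in the product the unpaired electron stands on C8.

The forecaster reasoned that a nucleophilic radical and an alkene with a lowered empty orbital should make a favourable polar match. Against this, part of the sulfur stabilisation of the radical should be lost at the transition state. The forecaster judged that C4 would be a secondary centre with a ketone-bearing chain and a benzylic thioether on it, and that this would also count against the attack. The forecaster expected an early transition state with a fairly long forming bond. On the barrier, it reasoned that little translational entropy would be lost, since the partners would be in contact before the attack. The forecaster argued that contacts between the aryl rings would have to tighten or give way, and that the soft modes lost there should add to the electronic barrier.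

One convention for the board: gas-phase free energy (Grimme's treatment of low modes, 298 K, 1 atm) is meant, counted from the two partners' complex. The source of both energies and geometries is a neural network potential, OrbMol v2. How high is the climb, then? The calculation arrives at a 9.1 kcal/mol barrier. The blind guess of 9.0 kcal/mol for the barrier turned out 0.1 kcal/mol too low. What lies beyond the saddle point? Next on the board comes a -11.6 kcal/mol reaction energy, from the first minimum to the last. A single conformer and arrangement of the partners was followed, and a lower one may exist.

Now the geometry, one bond at a time, and we begin with the alkene carbons. Side by side, the three pictures show C9-C8 measuring 1.32 Å at the start of the path, a C9-C8 distance of 1.36 Å at the transition state and a C9-C8 distance of 1.48 Å at the end of the path. The sulfur neighbour of the radical carbon deserves the same treatment, and there we read an S6-C4 distance of 1.70 Å at the reactant end of the path, an S6-C4 distance of 1.73 Å in the transition structure and an S6-C4 distance of 1.82 Å at the product end. That leaves the new carbon-carbon bond, where the optimised structures have C4-C9 at 1.55 Å at the path's product end and a C4-C9 distance of 2.18 Å at the saddle. The guess of 2.30 Å for C4-C9 came out 0.12 Å too long. The potential was trained to match ωB97M-V in def2-TZVPD.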